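A ring of five atoms is the place where the bonds change in this series, and the trifluoromethoxy member draws it as `C=C/[CH:8]=[N+:1](/C)[O-:5].FC(F)(F)OC[C:6]#[CH:3]>>C=C[C@@H:8]1[N:1](C)[O:5][C:6](COC(F)(F)F)=[CH:3]1`. One reactant, common to all four members, is `C=C/[CH:8]=[N+:1](/C)[O-:5]`; it brings the chain of C8, N1 and O5, with a positive formal charge on N1 and a negative one on O5. The other reactant, here `FC(F)(F)OC[C:6]#[CH:3]`, brings the two carbons of a terminal triple bond, C3 and C6. Two new bonds close the ring: C8-C3 and O5-C6. In the drawn product the ring runs from C8 through N1, O5, C6 and C3 and back to C8. C8-N1, double in the reactant, drops to a single bond. C3-C6 is triple in the reactant and double in the product. The formal charges on N1 and O5 are gone from the drawing of the product. C8 keeps its vinyl group, N1 keeps its methyl group and C3 keeps its hydrogen.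

All of this is common to the four members. What differs stands outside the ring: C6 carries a methylene group, and that methylene carries the group that varies. Exactly one methylene carbon lies between C6 and the varied group in every member. Beside the reactant already drawn, the other three alkynes are `C#CCc1ncco1`, `C#CCC(F)F` and `C#CCF`. The members can be grouped by the atom bound to the methylene: oxygen in the trifluoromethoxy member, fluorine in the fluoro member, and carbon in the difluoromethyl and oxazol-2-yl members. A second grouping goes by fluorine itself. The trifluoromethoxy group has three fluorines on a carbon reached through oxygen, the difluoromethyl group has two on a carbon, and the fluoro member has one on the methylene. The oxazol-2-yl group has none; it is a ring of five atoms, joined through the carbon that stands between its oxygen and its nitrogen.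

Two questions are open. How high is the barrier of each member, given that the atoms of the ring are the same throughout? And which other quantity changes from member to member along with that barrier?

Unless something else is named, barriers are counted from the separated molecules and given in electronic energy, in the gas phase, at ωB97M-V/def2-TZVP//B3LYP-D3(BJ)/def2-SVP. Setting the oxygen-linked group beside the oxazol-2-yl group, the barrier in electronic energy above the separated molecules at ωB97M-V/def2-TZVP//B3LYP-D3(BJ)/def2-SVP in the gas phase for the trifluoromethoxy member, 10.8 kcal/mol, is lower than that for the oxazol-2-yl member, 13.0 kcal/mol. For the two remaining members, the barrier in electronic energy above the separated molecules at ωB97M-V/def2-TZVP//B3LYP-D3(BJ)/def2-SVP in the gas phase for the difluoromethyl member, 11.9 kcal/mol, and that for the fluoro member, 11.6 kcal/mol, are about the same. Over all four, the calculation spans a range of 2.2 kcal/mol between the lowest and the highest value of the barrier in electronic energy above the separated molecules at ωB97M-V/def2-TZVP//B3LYP-D3(BJ)/def2-SVP in the gas phase in the series. Beside it stands a range of 2.2 kcal/mol between the lowest and the highest value of the barrier in electronic energy above the separated molecules at B3LYP-D3(BJ)/def2-SVP in the gas phase in the series.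

The reaction energy is the next quantity to ask about: what does closing the ring release in each member? The calculation arrives at a reaction energy for the trifluoromethoxy member of -48.7 kcal/mol in electronic energy between the separate, relaxed molecules of the two sides at ωB97M-V/def2-TZVP//B3LYP-D3(BJ)/def2-SVP in the gas phase. Next comes a reaction energy for the oxazol-2-yl member of -47.7 kcal/mol in electronic energy between the separate, relaxed molecules of the two sides at ωB97M-V/def2-TZVP//B3LYP-D3(BJ)/def2-SVP in the gas phase. Then there is a reaction energy for the difluoromethyl member of -47.5 kcal/mol in electronic energy between the separate, relaxed molecules of the two sides at ωB97M-V/def2-TZVP//B3LYP-D3(BJ)/def2-SVP in the gas phase. The remaining alkyne has a reaction energy for the fluoro member of -47.5 kcal/mol in electronic energy between the separate, relaxed molecules of the two sides at ωB97M-V/def2-TZVP//B3LYP-D3(BJ)/def2-SVP in the gas phase.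

How far have the two new bonds come at the transition state? The bond orders are of Wiberg's kind, in the IAO basis and the charges are IAO charges, at B3LYP-D3(BJ)/def2-SVP. On the position of the saddle point along the path, the transition state is early in all four members. How long is each new bond in the optimised structures? Taking the bond to C3 by member, in rising order of the length of C8-C3 at the transition state: the difluoromethyl member, 2.15 Å, and the fluoro member, 2.15 Å, and the trifluoromethoxy member, 2.16 Å, about the same; the oxazol-2-yl member, 2.20 Å. The other new bond comes in as O5-C6 at 2.08 Å at the transition state of the trifluoromethoxy member and O5-C6 at 2.06 Å at the transition state of the oxazol-2-yl member. Alongside these stand O5-C6 at 2.10 Å at the transition state of the difluoromethyl member and O5-C6 at 2.08 Å at the transition state of the fluoro member.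

Charges come next: what do O5 and C6 carry at the saddle point in each member? The optimised structures place a charge of -0.43 e on O5 at the transition state of the trifluoromethoxy member and a charge of 0.01 e on C6. Next stand a charge of -0.43 e on O5 at the transition state of the oxazol-2-yl member and a charge of 0.03 e on C6. Then come a charge of -0.45 e on O5 at the transition state of the difluoromethyl member and a charge of 0.03 e on C6. The series closes its list of charges with a charge of -0.43 e on O5 at the transition state of the fluoro member and a charge of 0.01 e on C6.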